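`C[C:7]#[N+:3][CH2-:8].CS[C:4]#[CH:5]>>CS[C:4]1=[CH:5][C:7](C)=[N:3][CH2:8]1`

`C[C:7]#[N+:3][CH2-:8].CC(C)[C:4]#[CH:5]>>CC(C)[C:4]1=[CH:5][C:7](C)=[N:3][CH2:8]1`

The pair shown is made of two reactions of a single class: each time, from left to right as drawn, a 1,3-dipolar cycloaddition of a nitrile ylide to an alkyne.

Same in the methylthio member and the isopropyl member: the left-hand side holds the nitrile ylide `[CH2-:8][N+:3]#[C:7]C` and a terminal alkyne, and the right-hand side is a single molecule with a five-membered ring. Going round that ring: C4, C5, C7, N3, C8. Two bonds are new on the right, C7-C5 and C8-C4, and no bond of the left-hand side is gone. C5-C4 is drawn triple on the left and double on the right; the ylide's carbon-nitrogen triple bond is drawn double in the ring. The one group changed is the one on C4: in the methylthio member a methylthio group, attached through sulfur; in the isopropyl member an isopropyl group, attached through its central carbon. On each side of both reactions it sits directly on C4, an atom that takes one of the new bonds.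

Reaction energies are ranked with their signs, the more negative being the lower, and not ranked at 1.0 kcal/mol or less apart; right-hand side less left-hand side, taken between the separate, relaxed molecules of the two sides: that is either member's reaction energy; the structures of reactants and products were optimised once, at B3LYP-D3(BJ)/def2-SVP, and both levels use them; the reaction energies compared are electronic ones, for the gas phase.

The methylthio member's reaction energy at M06-2X/def2-TZVP amounts to -95.8 kcal/mol, the isopropyl member's to -91.8 kcal/mol; the difference comes to 4.0 kcal/mol, and the lower value belongs to the methylthio member.

The methylthio member has a reaction energy of -100.2 kcal/mol at ωB97M-V/def2-TZVP, the isopropyl member one of -96.6 kcal/mol; the methylthio member's reaction energy is the lower of the two, by 3.6 kcal/mol.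

Subtracting the methylthio member's reaction energy from the isopropyl member's gives the energy of a formal exchange: the isopropyl member's reaction forwards, the methylthio member's backwards.

The methylthio member's reaction energy shifts by -4.4 kcal/mol between M06-2X/def2-TZVP and ωB97M-V/def2-TZVP; the isopropyl member's shifts by -4.8 kcal/mol; with its sign, the difference is +4.0 kcal/mol before and +3.6 kcal/mol after the change, 0.4 kcal/mol apart.

From 305 reactions of this class 330 pairs were formed and counted: by size, reaction energies shift by 4.7 kcal/mol in the median and differences change by 0.2 kcal/mol; eight in ten differences change by no more than 0.5 kcal/mol; for the 187 pairs that can be ranked at M06-2X/def2-TZVP, the ranking at ωB97M-V/def2-TZVP is the same in 174, reversed in none and too close to call in 13; this pair was itself counted for the class.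

Given a further pair from this class, no correction is applied: the difference at M06-2X/def2-TZVP is taken over at ωB97M-V/def2-TZVP, and eight times out of ten that misses by 0.5 kcal/mol or less; the ranking is kept in 174 of 187 ranked pairs; single reaction energies are shifted at least twice as much, 4.7 kcal/mol against 0.2 kcal/mol in the median; the 0.5 kcal/mol reflects how the differences scatter, not how accurate either level is.

Held against that rule, this pair's difference changes by 0.4 kcal/mol, within the rule's 0.5 kcal/mol; the methylthio member stays the lower member, at M06-2X/def2-TZVP and at ωB97M-V/def2-TZVP.

How often such an estimate holds was counted on some computed cases of the class; for further cases it may hold less often.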